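Here is the step on our board: `C(C)(C)(c1ccc(cc1)N(C(=O)[CH2:4][Cl:7])[C@@H](C(NC1CCCCC1)=O)c1cnccc1)C.C([C@H](NC(=O)C)C(NC)=O)[S-:3]>>C(NC1CCCCC1)(=O)[C@@H](c1cnccc1)N(c1ccc(cc1)C(C)(C)C)C(=O)[CH2:4][S:3]C[C@H](NC(C)=O)C(NC)=O.[Cl-:7]`. The forecaster thought at once of S3 attacking the backside of C4, with chloride leaving along a nearly collinear axis. The change drawn is a displacement of chloride from a chloroacetamide by a thiolate. In the drawing the substrate is `C1CCCCC1NC(=O)[C@H](N(c1ccc(cc1)C(C)(C)C)C(=O)[CH2:4][Cl:7])c1cnccc1` and the cysteine thiolate is `N(C)C(=O)[C@@H](NC(=O)C)C[S-:3]`. Two bonds change: C4-S3 forms and C4-Cl7 breaks.

The forecaster expected the carbonyl beside C4 to mix its low-lying acceptor orbital with the breaking carbon-chlorine antibonding orbital. The forecaster reasoned that this help would make C4 much more reactive than the carbon of a simple alkyl chloride. The forecaster pictured the bare charge binding the partners tightly, with the thiolate gripped by amide hydrogens and by the hydrogens on C4. Some of those contacts should loosen as sulfur moves to the backside of C4, and that loss would add to the barrier. The forecaster judged the thiolate to be soft and highly nucleophilic. The forecaster weighed that sulfur against the lost contacts to reach its barrier. The step should release energy because a strong carbon-sulfur bond would form and a stabilized chloride would depart. The forecaster inferred a somewhat early transition state from that release of energy. It concluded that C4-Cl7 would be moderately stretched and that C4-S3 would remain long.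

With that reasoning on the board, we turn to the calculation. The source of the energies and coordinates is OrbMol v2, a neural network potential. The measure is gas-phase electronic energy, from the partners' complex, unless said otherwise. The climb to the saddle point comes out as a barrier of 8.3 kcal/mol. The blind guess of 10.0 kcal/mol for the barrier ended up 1.7 kcal/mol too high. The barrier comes from one starting conformer.

Now the transition state itself, where we ask how far each bond has changed. Bond orders (Wiberg) and charges stem from GFN2-xTB. The cysteine thiolate has given up charge at the saddle point, and the substrate has taken up charge at the transition state.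

Take the bond to chlorine. In the reactant we read C4-Cl7 measuring 1.81 Å in the path's first minimum. The optimised saddle point gives us C4-Cl7 with a bond order of 0.50 at the transition state and C4-Cl7 measuring 2.18 Å in the transition structure. The forecast of 2.22 Å for C4-Cl7 came out 0.04 Å too long.

Now we turn to sulfur. In the product we read C4-S3 measuring 1.82 Å at the product end. For the same bond the transition state gives us C4-S3 with a bond order of 0.36 in the transition structure and C4-S3 measuring 2.49 Å at the saddle. The guess of 2.55 Å for C4-S3 ended up 0.06 Å too long. The potential was built to copy ωB97M-V/def2-TZVPD.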